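What happens when this sulfoxide meets this peracid, and how far can someone get from the structures alone?

Let us begin with what the forecaster had in front of it. It could see the structures, the bonds that change, the level and the medium. What it could not see was any number from the calculation. Here is the step as drawn: `O=[S:5](c1ccco1)c1ccco1.C[C:1](=[O:4])[O:9][OH:6]>>O=[S:5](c1ccco1)(c1ccco1)=[O:6].C[C:1]([OH:4])=[O:9]`. As drawn, from left to right, this step is an oxidation of a sulfoxide to a sulfone by a peracid. Partner A is `O=[S:5](c1ccco1)c1ccco1`, which bears S5, and partner B is `C[C:1](=[O:4])[O:9][OH:6]`, which bears C1, O4, O6, H6 and O9.

Now read the drawing slowly. Partner A carries two five-membered furyl rings on its sulfur. The methyl group of partner B sits on C1, which also bears O4 and O9. O9 is linked to O6, and O6 carries H6. In the drawing, S5-O6 and H6-O4 form, and O6-H6 and O6-O9 break.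

From there the forecaster built its picture. The forecaster pictured the lone pair on S5 attacking O6 along the axis of the weak O6-O9 bond. It reasoned that H6 would still sit on O6 at the transition state and would finish its hop onto O4 only past the barrier. For the height of the barrier, the forecaster argued that the furyl rings should draw density away from sulfur by induction. It reasoned that a sulfoxide sulfur should be a weaker nucleophile than a sulfide sulfur because of the oxygen already bonded to it. It judged that the methyl group should make this oxidant somewhat weaker than a halogenated peracid. The forecaster concluded that these points should put the barrier above that of a sulfide oxidation. The forecaster expected S5-O6 at the transition state to be longer than the final bond and O6-H6 to be stretched only slightly. It reasoned that a strongly exothermic reaction with a proton that had scarcely moved should have an early transition state.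

Now we can open the calculation, starting at the saddle point, which has a single imaginary frequency of 376i cm-1. For the new bond to sulfur, the path offers S5-O6 measuring 1.47 Å at the product end of the path and S5-O6 measuring 2.08 Å at the transition state. The forecast of 1.95 Å for S5-O6 is 0.13 Å shorter than the calculated value and counts as a hit.

Next, take the bond between oxygen and hydrogen, with O6-H6 measuring 0.99 Å at the reactant end of the path and O6-H6 measuring 1.01 Å at the transition state. The forecast of 1.03 Å for O6-H6 is 0.02 Å longer than the calculated value and counts as a hit.

The peroxide link has O6-O9 measuring 1.43 Å at the reactant end of the path and O6-O9 measuring 1.80 Å at the transition state. The saddle point also has H6-O4 measuring 1.65 Å.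

Lengths are one measure, and bond orders give us a second; the bond orders are of Wiberg's kind, in the IAO basis and the charges are IAO charges, at B3LYP-D3(BJ)/def2-SVP. The bond order of O6-H6 at the transition state, 0.71, is larger than that of O6-O9, 0.51. The bond order of H6-O4 at the transition state, 0.15, is smaller than that of S5-O6, 0.35. Turning those into progress, O6-O9 stands at 47% of its change in bond order at the transition state, and S5-O6 stands at 32% of its change in bond order. For the hydrogen, O6-H6 stands at 9% of its change in bond order, and H6-O4 stands at 11% of its change in bond order. The four forming and breaking bonds have made 25% of their change in bond order on average. The blind forecast that the transition state would be early holds: the transition state is early.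

What about the course of the path itself? Along the path the bonds change in one stage, and along the path H6-O4 and O6-H6 change together. Along the path O6-O9 changes before S5-O6. Look also at the motion across the saddle point: O6-O9 makes up 54% of the stretching of the four forming and breaking bonds in the imaginary mode, and S5-O6 makes up 43% of the stretching of the four forming and breaking bonds in the imaginary mode.

Between the partners, partner A has given up 0.39 e of charge at the transition state, and partner B has taken up 0.39 e of charge at the transition state. On the orbital side, the gap from the HOMO of partner A to the LUMO of partner B at B3LYP-D3(BJ)/def2-SVP, 5.9 eV, is smaller than the gap from the HOMO of partner B to the LUMO of partner A at B3LYP-D3(BJ)/def2-SVP, 6.8 eV.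

That leaves the energies, so we need to fix our terms. The level is ωB97M-V/def2-TZVP//B3LYP-D3(BJ)/def2-SVP in the gas phase and the energies are given in electronic energy with zero-point energy, unless something else is named; a barrier is counted from the complex of the two partners. We can start with the price of bending the two molecules into shape. The electronic distortion energy of partner B at B3LYP-D3(BJ)/def2-SVP in the gas phase, 22.9 kcal/mol, is larger than that of partner A, 2.5 kcal/mol. For the step as a whole, the calculation gives a -71.8 kcal/mol reaction energy in electronic energy with zero-point energy between the minima at the two ends of the path at ωB97M-V/def2-TZVP//B3LYP-D3(BJ)/def2-SVP in the gas phase.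

The height of the barrier remains. On the geometries optimised at B3LYP-D3(BJ)/def2-SVP, the saddle point's and those of the minima on both sides, the barrier in electronic energy with zero-point energy above the complex of the two partners in the gas phase comes to 15.7 kcal/mol at B3LYP-D3(BJ)/def2-SVP, 18.1 kcal/mol at PBE0-D3(BJ)/def2-SVP, 24.7 kcal/mol at ωB97X-D/6-311+G(d,p), 25.3 kcal/mol at ωB97X-D/def2-SVP and 25.7 kcal/mol at ωB97M-V/def2-TZVP. The blind forecast of 18.0 kcal/mol for the barrier in electronic energy with zero-point energy above the complex of the two partners at ωB97M-V/def2-TZVP//B3LYP-D3(BJ)/def2-SVP in the gas phase lies 7.7 kcal/mol under the calculated value.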